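In `C=C[C:1]#[N+:9][O-:7].COC(=O)[C:5]#[C:8]C(F)(F)F>>C=C[c:1]1[n:9][o:7][c:5](C(=O)OC)[c:8]1C(F)(F)F`, a vinyl group sits on C1, the carbon end of the nitrile oxide, and the alkyne carries a methyl ester group on C5 and a trifluoromethyl group on C8. As drawn, from left to right, this step is a 1,3-dipolar cycloaddition of a nitrile oxide to an alkyne. In the nitrile oxide, C1, N9 and O7 are joined in a chain: C1 is triply bonded to N9, N9 carries a formal positive charge, and the terminal atom O7 carries a formal negative charge. The double bond of the vinyl group lies next to C1 and stands unchanged on the right of the arrow. In the alkyne, C5 and C8 are joined by a triple bond, and each of them bears one substituent and no hydrogen. The reaction as drawn fixes the orientation of the two partners: C1 meets C8, and O7 meets C5. Two bonds form in this step, C1-C8 and O7-C5, both drawn as new single bonds. C1-N9, triple in the nitrile oxide, drops to a double bond. C8-C5, triple in the alkyne, drops to a double bond as well. N9 and O7 remain bonded to each other, and no bond breaks as drawn. At the saddle point the reacting atoms form a ring of five atoms. The product is a neutral isoxazole with a new five-membered ring, in which C1 bears the vinyl group, C8 the trifluoromethyl group and C5 the ester group, while N9 and O7 stand side by side and bear no substituent. Counted from the separated molecules: electronic energies, gas phase, geometries from B3LYP-D3(BJ)/def2-SVP throughout. The barrier of this step: 5.9 kcal/mol at B3LYP-D3(BJ)/def2-SVP; 9.5 kcal/mol at B3LYP-D3(BJ)/def2-TZVP; the move, +3.6 kcal/mol. Over 107 steps of the class, computed alike, that change has a median of +2.8 kcal/mol; its middle eight tenths run from +2.2 kcal/mol to +3.7 kcal/mol: this step lies inside that span. For a next step of this class computed alike: add the class's median to the barrier at B3LYP-D3(BJ)/def2-SVP and allow for 0.9 kcal/mol: so near the sum came to the barrier at B3LYP-D3(BJ)/def2-TZVP in eight of ten or more of these steps. For this step the sum is 8.7 kcal/mol and the barrier at B3LYP-D3(BJ)/def2-TZVP 9.5 kcal/mol: 0.8 kcal/mol apart, within the allowance.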